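Look at what sits around the reacting atoms in `CCOc1ccc[n:1]c1.C1C[CH:2]([Cl:3])C1>>CCOc1ccc[n+:1]([CH:2]2CCC2)c1.[Cl-:3]`. The left partner holds a six-membered ring with one nitrogen in it, and the other partner holds a four-membered ring. N1 carries no substituent, and an ethoxy group stands on the ring with one ring carbon between it and N1. C2 carries Cl3 and one hydrogen, and its other two bonds go to ring carbons. On the right of the arrow, N1 bears a formal positive charge and Cl3 stands alone as chloride. Which bonds must change? N1-C2 forms and C2-Cl3 breaks.

The step drawn here, read from left to right, is a Menshutkin-type alkylation of an azine at nitrogen by an alkyl halide.

What should you make of this from the structures alone? The forecaster pictured one displacement at one carbon, and it expected a single transition state with both bonds changing in one stage. It reasoned that the four-membered ring would resist the flattening of C2, and it thought that chloride would be only a moderate leaving group. The forecaster judged that the ethoxy group would leave N1 about as nucleophilic as it would be without that group. A demanding barrier should remain above the complex of the two partners. The forecaster reasoned that charge created from neutral partners would place the transition state late. It reasoned that the stretching of C2-Cl3 would let C2 flatten, so C2-Cl3 should change before N1-C2.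

Now follow the path from the reactant end. Energies are given in electronic energy at B3LYP-D3(BJ)/ma-def2-SVP (with p functions on hydrogen) in a conductor-like polarizable continuum model of acetonitrile, unless something else is named, and a barrier is counted from the complex of the two partners; the geometries were optimised in that medium too. Throughout, by bond order is meant the Wiberg bond order in the IAO basis, by charge the IAO charge.

Look at N1-C2 and C2-Cl3 here: 25% into the stretch of the path in which the bonds change, the electronic energy at B3LYP-D3(BJ)/ma-def2-SVP (with p functions on hydrogen) in a conductor-like polarizable continuum model of acetonitrile stands at 19.8 kcal/mol above the complex of the two partners; N1-C2 is 2.52 Å long (bond order 0.10), C2-Cl3 is 2.26 Å long (0.61).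

Where does the transition state lie? The transition state comes at 41% of the stretch of the path in which the bonds change.

How high is it? The calculation gives a 29.3 kcal/mol barrier in electronic energy above the complex of the two partners at ωB97M-V/def2-TZVP//B3LYP-D3(BJ)/ma-def2-SVP (with p functions on hydrogen) in a conductor-like polarizable continuum model of acetonitrile. The path's own profile carries a 22.4 kcal/mol barrier in electronic energy above the complex of the two partners at B3LYP-D3(BJ)/ma-def2-SVP (with p functions on hydrogen) in a conductor-like polarizable continuum model of acetonitrile. The blind forecast of 29.0 kcal/mol for the barrier in electronic energy above the complex of the two partners at B3LYP-D3(BJ)/ma-def2-SVP (with p functions on hydrogen) in a conductor-like polarizable continuum model of acetonitrile lies 6.6 kcal/mol over the calculated value.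

How far have the bonds come there? The blind forecast that the transition state would be late does not hold: judged by how far the bond changes have come at the transition state, 42% on average (under 40% early, over 60% late), the transition state is central; the per cent of the stretch says where it lies on the way, which is another measure.

Do N1-C2 and C2-Cl3 change together or one after the other? The blind forecast that C2-Cl3 would change before N1-C2 along the path holds: along the path N1-C2 lags behind C2-Cl3. C2-Cl3 is half changed at 35% of the stretch of the path in which the bonds change, and N1-C2 is half changed at 61% of that stretch.

As for the shape of the path, the blind forecast that the path would run in one stage holds: along the path the bonds change in one stage.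

Stay with N1-C2 and C2-Cl3: 100% into the stretch of the path in which the bonds change, the electronic energy at B3LYP-D3(BJ)/ma-def2-SVP (with p functions on hydrogen) in a conductor-like polarizable continuum model of acetonitrile stands at 5.2 kcal/mol below the complex of the two partners; N1-C2 is 1.67 Å long (bond order 0.84), C2-Cl3 is 3.11 Å long (0.02). The point at 100% of that stretch is not the path's end: its energy stands 16.1 kcal/mol above the minimum at the product end of the path. For the step you get a reaction energy in electronic energy between the minima at the two ends of the path at B3LYP-D3(BJ)/ma-def2-SVP (with p functions on hydrogen) in a conductor-like polarizable continuum model of acetonitrile that comes to -21.3 kcal/mol.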